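`[Rh+2:3]<-1<-2<-3<-4([O:2]C(C(C)(C)C)=[O:6])(<-[cH]5[cH]4[cH]1[cH]2[cH-]53)<-[n:5]1c(ccnc1-c1nccc[cH:4]1)N(C(=O)C)c1ccc(cc1)Cl`

The organic partner is a pyridine joined to a pyrimidine, held on Rh3 through the pyrimidine nitrogen N5, and the ring carbon beside N5 carries an amino nitrogen with an acetyl group and a chlorophenyl ring. The step is drawn as `[Rh+2:3]<-1<-2<-3<-4([O:2]C(C(C)(C)C)=[O:6])(<-[cH]5[cH]4[cH]1[cH]2[cH-]53)<-[n:5]1c(ccnc1-c1nccc[cH:4]1)N(C(=O)C)c1ccc(cc1)Cl>>[Rh+2:3]<-1<-2<-3<-4<-5(<-[cH]6[cH-]1[cH]2[cH]3[cH]46)(<-[O:2]=C([OH:6])C(C)(C)C)[c:4]1cccnc1-c1[n:5]5c(ccn1)N(c1ccc(cc1)Cl)C(C)=O`. What happens here is a carbon-hydrogen cleavage at rhodium in which a bound carboxylate takes the hydrogen. By the drawing, Rh3-C4 and H4-O6 form, and C4-H4 breaks. Structures and energies are those of OrbMol v2, which is a neural network potential. At the start Rh3 holds cyclopentadienyl and pivalate. O2 is the carboxylate oxygen on the metal, O6 is its carbonyl oxygen, and C4 is the pyridine carbon beside the junction of the linked rings, bearing H4. At the start C4 is within reach of Rh3, a contact that is not drawn. In the end structure, a metallacycle runs through Rh3, C4 and N5, and the acid stays on the metal through O2. This is a single step of the cycle, from a complex treated as formed. The start is the form with one carboxylate arm free, and the cost of reaching it from the chelate is not counted.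

The forecast was written with the drawing, the kind of step and a note on the starting form to hand, and with no number. It took the metal for quite electrophilic, a cationic centre whose bare ring donated less than a permethylated ring would, and it reasoned that N5 held C4 against Rh3 from the start, with part of the cost of approach already paid. Closure promised a favourable metallacycle, it judged, though the linked rings had to come nearly into one plane and the amino group beside N5 crowded the metal. The basic pivalate looked ready to act, with O6 well placed to take H4 while O2 stayed on the metal, and a concerted, fairly easy climb seemed likely. It pictured a roughly central saddle, with C4-H4 clearly stretched, the hydrogen shared with O6, and Rh3-C4 already almost a bond. For the overall energy it weighed a strong metal-aryl bond and an acid still held through its carbonyl oxygen against the lost ion pairing, and it settled on a step just downhill of thermoneutral.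

The calculation is best read bond by bond, beginning with the hydrogen. C4-H4 runs from 1.09 Å in the first minimum to 1.31 Å at the saddle. The guess for C4-H4 at the saddle, 1.35 Å, turned out 0.04 Å too long. H4-O6 goes from 1.34 Å in the transition structure to 0.98 Å in the second minimum. Rh3-C4 stands at 2.20 Å at the transition state, against 2.52 Å in the first minimum and 2.03 Å in the second minimum. The guess for Rh3-C4 at the saddle, 2.17 Å, came out 0.03 Å too short. Rh3-N5 is 2.16 Å in the first minimum, 2.15 Å at the saddle point and 2.12 Å in the second minimum. At the transition state Rh3-O2 reads 2.07 Å; it is 2.02 Å in the first minimum and 2.14 Å in the second minimum. At the transition state the angle N5-Rh3-C4 is 77°, in the second minimum 78°. OrbMol v2 aims to copy ωB97M-V/def2-TZVPD; a small network taught at this level on like steps corrected the electronic energies. The system holds one positive charge, and no counterion was included. Electronic energies include no zero-point energy, and a hydrogen moves in this step. Counting starts at the starting minimum, with gas-phase electronic energy. The profile opens with a climb of 9.0 kcal/mol to the saddle point. The path was traced from a single initial conformer. For the barrier the guess came to 12.5 kcal/mol, 3.5 kcal/mol too high. The second minimum sits 8.1 kcal/mol below the first. The same profile holds a barrier that comes to 17.1 kcal/mol for the way back. For end minus start the forecast came to -1.5 kcal/mol, 6.6 kcal/mol too high.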